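I start with what is drawn. `O=[C:9]=[CH:3]F` has a fluorine on C3. C3 is double-bonded to C9, and C9 carries the terminal oxygen. This molecule is a ketene, with one hydrogen and the fluorine on its terminal carbon. `[O:8]=[CH:4]CC1OCCO1` is an aldehyde. C4 is the carbonyl carbon, and O8 is its oxygen. A methylene group joins C4 to the acetal carbon of a side chain. That acetal carbon belongs to a five-membered ring with two oxygens. I call all of this the chain.

Now the bonds. C3-C4 forms. C9-O8 forms. That makes two new bonds and a lactone with a four-membered ring. C3-C9 drops to a single bond. C4-O8 drops to a single bond too.

Where is the fork? Both paths make the same bonds: `O=[C:9]=[CH:3]F.C1COC(C[CH:4]=[O:8])O1>>O=[C:9]1[C@@H:3](F)[C@@H:4](CC2OCCO2)[O:8]1`. They differ at C3 alone, in its configuration relative to C4. One path ends in the cis lactone, `O=C1O[C@H](CC2OCCO2)[C@@H]1F`. The other ends in the trans lactone, `O=C1O[C@H](CC2OCCO2)[C@H]1F`.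

The forecaster reasoned that the fluorine would rotate outward from the forming C3-C4 bond. It reasoned that this outward turn would place the fluorine and the chain on the same face of the ring, giving the cis lactone. The forecaster argued that the trans path would force the fluorine inward past the forming bond, and that this would cost energy at the transition state. The forecaster judged that the fluorine and the chain would sit too far apart for repulsion to overturn that preference. The forecaster expected that the cis lactone path would have the lower barrier, and that the margin would be a modest one.

Now the barriers. Energies are given in electronic energy at ωB97M-V/def2-TZVP//B3LYP-D3(BJ)/def2-SVP in the gas phase, unless something else is named, and a barrier is counted from the separated molecules. The blind forecast that the cis lactone path would have the lower barrier does not hold: the barrier in electronic energy above the separated molecules at ωB97M-V/def2-TZVP//B3LYP-D3(BJ)/def2-SVP in the gas phase on the trans lactone path, 10.0 kcal/mol, is lower than that on the cis lactone path, 13.2 kcal/mol. On the size of the gap, the blind forecast of 1.5 kcal/mol for the gap by which the cis lactone path would lie below the other, both barriers taken in electronic energy above the separated molecules at ωB97M-V/def2-TZVP//B3LYP-D3(BJ)/def2-SVP in the gas phase, came out 4.7 kcal/mol too large.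

I settle the comparison here. The barrier in electronic energy above the separated molecules at ωB97M-V/def2-TZVP//B3LYP-D3(BJ)/def2-SVP in the gas phase of the trans lactone path lies 3.2 kcal/mol below that of the cis lactone path. The trans lactone path is favoured over the cis lactone path, of the paths computed. I look at the geometry's level too. The barrier in electronic energy above the separated molecules at B3LYP-D3(BJ)/def2-SVP in the gas phase on the cis lactone path, 8.6 kcal/mol, is higher than that on the trans lactone path, 4.4 kcal/mol. And the products? The reaction energy in electronic energy between the separate, relaxed molecules of the two sides at ωB97M-V/def2-TZVP//B3LYP-D3(BJ)/def2-SVP in the gas phase on the cis lactone path, -45.8 kcal/mol, is higher than that on the trans lactone path, -47.7 kcal/mol.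

Next I go to the transition states. The bond orders are of Wiberg's kind, in the IAO basis, at B3LYP-D3(BJ)/def2-SVP. The transition state is early in both paths. I take the two forming bonds as one measure. On average the two forming bonds stand at 29% of their change in bond order at the transition state of the cis lactone path, and on average the two forming bonds stand at 34% of their change in bond order at the transition state of the trans lactone path. Then I split them by bond. For C3-C4, the share of its change in bond order that C3-C4 has made at the transition state of the cis lactone path, 24%, and that at the transition state of the trans lactone path, 23%, are about the same. For C9-O8, the share of its change in bond order that C9-O8 has made at the transition state of the trans lactone path, 45%, is larger than that at the transition state of the cis lactone path, 34%. One last number concerns the balance between them. The synchronicity at the transition state of the trans lactone path, 0.69, is smaller than that at the transition state of the cis lactone path, 0.82.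

Which share goes along with the barrier in this pair?

In this pair the lower barrier in electronic energy above the separated molecules at ωB97M-V/def2-TZVP//B3LYP-D3(BJ)/def2-SVP in the gas phase goes with the larger share of its change in bond order that C9-O8 has made at the transition state.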